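Let me start you on the bonds that have to be made and broken in this reaction: `[CH2:5]=[S+:4][O-:2].C[C:9](C)=[CH:1]c1ncco1>>C[C:9]1(C)[O:2][S:4][CH2:5][C@@H:1]1c1ncco1`. Two bonds have to form. C5-C1 joins the methylene end of the sulfine to the alkene carbon that carries the oxazole ring, and O2-C9 joins the oxygen to the alkene carbon with the two methyl groups. What about bonds that break? None is broken outright. C5-S4 drops to a single bond, and C1-C9 drops to a single bond as well. S4-O2 is drawn as a single bond on both sides of the arrow.

As drawn, from left to right, this step is a 1,3-dipolar cycloaddition of a sulfine (a thiocarbonyl oxide) to an alkene.

What do the formal charges look like? On the left, S4 is drawn with the plus charge and O2 with the minus charge. On the right, neither atom has a charge. And the ring? Read around the drawn product and you pass C9, O2, S4, C5 and C1, a five-membered ring with S4 standing between O2 and C5. C1 is drawn as a stereocentre there, and it keeps the oxazole ring.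

Two conventions, and then we walk the path from the reactant end to the product end. For everything below, barriers are counted from the complex of the two partners; unless something else is named they are given in electronic energy, in the gas phase, at B3LYP-D3(BJ)/def2-SVP. Bond orders are Wiberg bond orders in the IAO basis.

Keep your eye on two pairs of atoms, C5 with C1 and O2 with C9. In the calculation, at 4% of the stretch of the path in which the bonds change the electronic energy at B3LYP-D3(BJ)/def2-SVP in the gas phase is 9.6 kcal/mol above the complex of the two partners, with C5-C1 at 2.75 Å (bond order 0.06), O2-C9 at 2.53 Å (0.06).

Where does the transition state lie? The transition state comes at 43% of the stretch of the path in which the bonds change. Judged by how far the bond changes have come, the transition state is early.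

How high is the climb to it? The calculation gives a barrier of 18.3 kcal/mol in electronic energy above the complex of the two partners at B3LYP-D3(BJ)/def2-SVP in the gas phase. Beside that figure stands a barrier of 24.9 kcal/mol in electronic energy above the complex of the two partners at ωB97M-V/def2-TZVP//B3LYP-D3(BJ)/def2-SVP in the gas phase.

Do the two new bonds change together or one after the other? C5-C1 and O2-C9 are about equally far along at the transition state.

Where does each of them reach its midpoint? C5-C1 is half changed at 52% of the stretch of the path in which the bonds change, and O2-C9 is half changed at 56% of that stretch.

And how many stages does the path have? The path runs in one stage.

Now look again at C5-C1 and O2-C9. Next on the path, at 74% of the stretch of the path in which the bonds change the electronic energy at B3LYP-D3(BJ)/def2-SVP in the gas phase is 2.0 kcal/mol above the complex of the two partners, with C5-C1 at 1.87 Å (bond order 0.80), O2-C9 at 1.84 Å (0.67).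

Careful now: the point at 74% of that stretch is not the path's end: its energy stands 33.7 kcal/mol above the minimum at the product end of the path. The whole step has a reaction energy in electronic energy between the minima at the two ends of the path at B3LYP-D3(BJ)/def2-SVP in the gas phase that comes to -31.7 kcal/mol.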